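`COC(=O)C[N+:1]([B-:6](F)(F)[CH2:2][CH:4]=[CH2:3])=[CH2:7]>>COC(=O)C[N:1]([B:6](F)F)[CH2:7][CH2:3][CH:4]=[CH2:2]`

`F[B-:6](F)([CH2:2][CH:4]=[CH2:3])[N+:1](C1CC1)=[CH2:7]>>F[B:6](F)[N:1](C1CC1)[CH2:7][CH2:3][CH:4]=[CH2:2]`

The two reactions drawn here belong to one class: read from left to right, each is a transfer of the allyl group from boron to the imine carbon within the adduct of an allylborane with an imine, over a ring of six, giving an aminoborane.

Same in both: the reacting core. Boron B6 carries two fluorines and an allyl group, bonded through C2, with C4 as the middle carbon and C3 as the terminal alkene carbon. B6 is also bonded to N1, and N1 has a double bond to the methylene carbon C7; as drawn, N1 carries the positive formal charge and B6 the negative one.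

For both the (methoxycarbonyl)methyl member and the cyclopropyl member, C3-C7 forms and C2-B6 breaks. Alongside those, C3-C4 drops to a single bond, C4-C2 rises to a double bond and N1-C7 drops to a single bond.

The one change is the third substituent on N1. In the (methoxycarbonyl)methyl member it is a methylene carrying a methyl ester; in the cyclopropyl member it is a three-membered carbon ring, attached through one ring carbon. Either group sits directly on N1, one of the reacting atoms; its own bonds stay as drawn.

Each product is a neutral aminoborane with no formal charges left. N1 has single bonds to B6, which keeps its two fluorines, to C7, and to the varied group. A four-carbon chain runs from C7 through C3 to the terminal alkene C4-C2.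

Every barrier below is an electronic energy at B3LYP-D3(BJ)/def2-SVP; a gap is called only where it is larger than 1.0 kcal/mol; the energies in both media rest on the geometries optimised in the gas phase; a barrier means, for both members, the height above the reactant at its lowest located minimum. Each member's transition state is a boat; the chair paths are not compared here.

For the (methoxycarbonyl)methyl member the barrier in the gas phase is 10.6 kcal/mol, for the cyclopropyl member it is 11.5 kcal/mol; with 0.9 kcal/mol between the two, the barriers are too close to call.

In a conductor-like polarizable continuum model of toluene, the (methoxycarbonyl)methyl member has a barrier of 11.0 kcal/mol and the cyclopropyl member one of 13.1 kcal/mol; between the two lies a gap of 2.1 kcal/mol, the (methoxycarbonyl)methyl member being the lower.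

With the change of medium the (methoxycarbonyl)methyl member's barrier moves by +0.4 kcal/mol and the cyclopropyl member's by +1.6 kcal/mol; taken as the cyclopropyl member's barrier less the (methoxycarbonyl)methyl member's, the gap is +0.9 kcal/mol in the gas phase and +2.1 kcal/mol in the conductor-like model of toluene, a move of 1.2 kcal/mol.

Over 213 counted pairs, made of 158 reactions of this class, a barrier's move has a median size of 1.1 kcal/mol, a gap's move one of 0.3 kcal/mol, and eight of ten gaps move by no more than 0.6 kcal/mol; 136 of the pairs have a gap that is called in the gas phase: in the conductor-like model of toluene the order is kept in 129 of these, turned round in none and too close to call in 7; this pair is among those counted.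

For a further pair of this class, the gap in the gas phase stands for the gap in the conductor-like model of toluene, give or take 0.6 kcal/mol in eight cases of ten; a barrier by itself moves by 1.1 kcal/mol in the median, at least twice as far as a gap (0.3 kcal/mol); these numbers leave aside how near the continuum model comes to the truth.

With 1.2 kcal/mol, the move of this pair's gap lies beyond the allowance of 0.6 kcal/mol; too close to call in the gas phase, the pair's order is called in the conductor-like model of toluene: the (methoxycarbonyl)methyl member has the lower barrier.

How often such an estimate holds was counted on some computed cases of the class; for further cases it may hold less often.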